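`C[N-:7][N+:3]#[C:1]C(F)(F)F.CC(=O)O[CH:9]=[CH2:8]`

Notes to self on this step. The ring to keep in view is the one the reacting atoms form at the saddle point, a ring of five atoms: C1, N3, N7, C8 and C9. The reaction as drawn is `C[N-:7][N+:3]#[C:1]C(F)(F)F.CC(=O)O[CH:9]=[CH2:8]>>CC(=O)O[C@@H:9]1[C:1](C(F)(F)F)=[N:3][N:7](C)[CH2:8]1`. The step drawn here, read from left to right, is a 1,3-dipolar cycloaddition of a nitrile imine to an alkene.

Start with the nitrile imine, `C[N-:7][N+:3]#[C:1]C(F)(F)F`. Its reacting chain runs C1, N3, N7. C1 is triply bonded to N3, N3 carries the formal plus charge, and N7 carries the formal minus charge. C1 bears a trifluoromethyl group and N7 bears a methyl group, each as its one substituent.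

The alkene is vinyl acetate, `CC(=O)O[CH:9]=[CH2:8]`. Its double bond is C9-C8. C9 carries one hydrogen and the acetate oxygen, which puts the ester group directly on the alkene carbon. C8 is the methylene end, with two hydrogens and nothing else.

The product is `CC(=O)O[C@@H:9]1[C:1](C(F)(F)F)=[N:3][N:7](C)[CH2:8]1`, a five-membered ring with no formal charges. Going around it, the ring atoms are C1, N3, N7, C8, C9 and back to C1.

Now the bond changes, read off the drawings. Two bonds form: C1-C9 and N7-C8. C1-N3 drops to a double bond, and C9-C8 drops to a single bond. N7-N3 is drawn as a single bond on both sides of the arrow. Nothing breaks as drawn, and all the atoms of both partners end up in the one molecule.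

Which end goes to which: the carbon with the trifluoromethyl group pairs with the carbon with the acetate oxygen, and the nitrogen with the methyl group pairs with the methylene end. In the product this puts the two carbons with substituents side by side in the ring, C1 and C9. C9 is a stereocentre there, drawn as one configuration, with the acetate oxygen and one hydrogen on it.

The reacting atoms carry three groups in all: the trifluoromethyl group on C1, the methyl group on N7 and the acetate oxygen on C9. The methyl of the acetyl part stays outside the ring. N3 carries no group, and C8 has only its two hydrogens.

How far a bond has come means the share that it has made of its change in Wiberg bond order between the path's two ends; energies are electronic, at B3LYP-D3(BJ)/def2-SVP, in the gas phase, counted from the complex of the two partners. The step has a barrier of 8.9 kcal/mol and a reaction energy of -62.8 kcal/mol. The saddle point has C1-C9 at 2.31 Å (bond order 0.25) and N7-C8 at 2.41 Å (bond order 0.22). The 273 steps of its class, computed alike, have a median of 23% for how far the two forming bonds have come at the saddle point, and eight of ten lie between 19% and 26%; here it is 24% on the mean: this step lies inside that span. Halved at the median of their reaction energies, -56.0 kcal/mol, these steps show a median of 22% at the saddle points of the more downhill half and of 25% in the other half: in this class the bonds have come less far at the saddle points of the more downhill steps; this step is of the more downhill half. Its class beside two others computed alike, in the order of their median reaction energies; each gives that median and the median of how far the bonds have come at the saddle points: this step's own class, 273 steps: -56.0 kcal/mol, 23%; 36 steps of the kind a transfer of two hydrogens from an amine borane to an imine: -19.1 kcal/mol, 38%; 508 steps of the kind a [1,5]-sigmatropic hydrogen shift: -3.4 kcal/mol, 49%. On a next step of this step's class allow for 4 points to either side of the class's median: eight of ten or more of its steps lie within that; less far the more downhill that next step is.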